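`CCOC(=O)c1cn[c:5]([N:2]=[N+:7]=[N-:3])[n:1]c1`

Which bonds have to be made and broken here, and does the pair N1 and N3 stand among them? Read them off the drawing: `CCOC(=O)c1cn[c:5]([N:2]=[N+:7]=[N-:3])[n:1]c1>>CCOC(=O)c1cn[c:5]2[n:2][n:7][n:3][n:1]2c1`. The step drawn here, read from left to right, is an azide-tetrazole ring closure.

Start with the left side. What do you see? One molecule, a pyrimidine ring with an ethyl ester group on one of its carbons. Across the ring from that carbon stands C5, and C5 carries the azide chain, N2, then N7, then N3 at the open end. What about formal charges? As drawn, the chain has a plus on N7 and a minus on N3. N1 is a neutral ring nitrogen right beside C5.

Now the right side, again one molecule. It has two rings that share an edge: the six-membered ring, and a new five-membered ring of C5, N2, N7, N3 and N1, four nitrogens and one carbon. The right side carries no formal charges. Which bond is new? N1-N3 forms, and it closes that five-membered ring. Which bond is gone? None; the drawing breaks no bond. C5-N2, drawn single on the left, gains double-bond character in the new ring.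

Each reaction energy is the difference between the reactant and the product, each at its lowest located minimum: what the product side has, less what the reactant side has; the geometries, the harmonic frequencies and the energies all come from one level, B3LYP-D3(BJ)/def2-SVP in the gas phase; the class is one in which one molecule becomes another; free energies are for ideal gases at 298.15 K, each species at 1 atm. For this step the calculation gives a reaction energy of 6.8 kcal/mol in electronic energy and of 8.7 kcal/mol in free energy: its correction is +1.9 kcal/mol. The entropy term alone comes to +1.8 kcal/mol: as many molecules leave as entered, and what changes is mostly vibration; the remaining +0.1 kcal/mol of the correction comes from zero-point energy and thermal enthalpy. Over all 14,077 computed steps in which one molecule becomes another, whatever their class, none larger than 26 non-hydrogen atoms, 0.0 kcal/mol is the median correction, and from -1.7 kcal/mol to +2.8 kcal/mol lie four in five; a step of an unknown class can go by its electronic reaction energy alone, give or take 2.8 kcal/mol. Narrowed to this class (401 counted steps) the median correction is +2.2 kcal/mol and four in five fall between +1.9 kcal/mol and +2.7 kcal/mol; the step told here stands at the lower end of that range. The finer rule puts the reaction energy in free energy of a further step of the class at its electronic reaction energy plus 2.2 kcal/mol, margin 0.5 kcal/mol, as far as that range reaches from the median; the margins told here describe the correction's spread, not the reaction energy's accuracy. Here the rule by the count of molecules leaves 6.8 kcal/mol as it stands, and the calculation gives 8.7 kcal/mol: a gap of 1.9 kcal/mol, inside that rule's margin of 2.8 kcal/mol. By the class's median, 6.8 kcal/mol plus 2.2 kcal/mol, the estimate for this step is 9.0 kcal/mol: a gap of 0.3 kcal/mol to the computed 8.7 kcal/mol, inside the class's margin of 0.5 kcal/mol; of the two the class's rule lands nearer.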